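Given `[O:9]=[CH2:8].[H]/N=[C:6](/C)[OH:2]>>[H]/N=[C:6](/C)[O:9][CH2:8][OH:2]`, what does it take to make C8-O2 and C6-O9 and to break C6-O2, and how far does that barrier depend on the kind of calculation?

In this step, as in every member of its class, two carbon-oxygen bonds form, a carbon-oxygen bond breaks and a carbon-oxygen double bond becomes a single bond; the members are steps that start from two molecules, all from a public data set and recomputed here. The class takes in which changing bonds share an atom and leaves out all else in a structure; in size the members go up to 10 non-hydrogen atoms.

C8-O2 and C6-O9 are the bonds to be made, and C6-O2 is the bond to be broken, while C8-O9 drops to a single bond. Take the two molecules one at a time, and keep the labels beside you. One molecule is formaldehyde, `[O:9]=[CH2:8]`, where C8 carries two hydrogens and a double bond to O9. The other, `[H]/N=[C:6](/C)[OH:2]`, is the imidic acid form of acetamide: C6 carries a methyl group, a double bond to a nitrogen with one hydrogen, and the hydroxyl oxygen O2. No formal charge stands on any atom of either molecule. At the saddle point, C6, O2, C8 and O9 make up a ring of four atoms. In the product, `[H]/N=[C:6](/C)[O:9][CH2:8][OH:2]`, O9 is new on C6 and bridges it to C8, and C8 now bears O2 as a hydroxyl group beside its two hydrogens.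

The geometries come from B3LYP-D3(BJ)/def2-SVP; the barriers, electronic energies in the gas phase, count from the separated molecules. The barrier of this step: 50.2 kcal/mol at M06-2X/def2-TZVP; 48.7 kcal/mol at ωB97M-V/def2-TZVP; the move, -1.5 kcal/mol. Eight of ten of the 102 steps of its class computed alike show a move between -3.4 kcal/mol and -1.1 kcal/mol, with a median of -2.1 kcal/mol: this step lies inside that span. For a next step computed alike expect the barrier at ωB97M-V/def2-TZVP within 1.3 kcal/mol of its barrier at M06-2X/def2-TZVP plus the class's median: it held in eight of ten or more of these steps. Taken as it is, this step's barrier at M06-2X/def2-TZVP misses the one at ωB97M-V/def2-TZVP by 1.5 kcal/mol; with the median added it reads 48.1 kcal/mol and misses by 0.6 kcal/mol: within the allowance. This step belongs to the 102 steps counted.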